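Exam question: for the step `CC[C:9]#[N+:3][N-:6]C.C[C:8](c1cccs1)=[O:1]>>CC[C:9]1=[N:3][N:6](C)[C@:8](C)(c2cccs2)[O:1]1`, how far does the barrier differ from level to level when the structures stay those of one optimisation?

At the saddle point the reacting atoms form a ring of five atoms: C9, N3, N6, C8 and O1. In the left-hand drawing of the first molecule, C9 carries an ethyl group and a triple bond to N3, which bears a formal positive charge. N3 is joined to N6, which bears a formal negative charge and a methyl group. In the ketone, C8 carries a methyl group, a thiophene ring and a double bond to O1. Two bonds form, C9-O1 and N6-C8. O1-C8 drops to a single bond, and C9-N3, drawn triple on the left, is drawn double on the right. In the product, C8 carries four different groups.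

As drawn, from left to right, this step is a 1,3-dipolar cycloaddition of a nitrile imine to a carbonyl group.

The saddle point and the minima on both sides were optimised at B3LYP-D3(BJ)/def2-SVP. Both B3LYP/6-31G(d) and PBE0-D3(BJ)/def2-TZVP enter as single points on those structures. What does each of these single points do to the barrier? How high is the barrier at each of the three levels? What is the energy of the whole step at each of them? And what changes when the barrier is counted from the complex of the two partners?

The level is B3LYP-D3(BJ)/def2-SVP in the gas phase, the energies are given in electronic energy and a barrier is counted from the separated molecules, unless something else is named.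

For the first single point, from B3LYP-D3(BJ)/def2-SVP to B3LYP/6-31G(d)//B3LYP-D3(BJ)/def2-SVP the barrier, counted from the separated molecules, rises by 9.7 kcal/mol; both barriers are in electronic energy in the gas phase. For the second single point, from B3LYP-D3(BJ)/def2-SVP to PBE0-D3(BJ)/def2-TZVP//B3LYP-D3(BJ)/def2-SVP the barrier, counted from the separated molecules, rises by 3.4 kcal/mol; both barriers are in electronic energy in the gas phase. Now the heights of the barrier on this saddle point: one set of structures, the saddle point and the minima on both sides as optimised at B3LYP-D3(BJ)/def2-SVP, gives a barrier in electronic energy above the separated molecules in the gas phase of 1.6 kcal/mol at B3LYP-D3(BJ)/def2-SVP, 11.3 kcal/mol at B3LYP/6-31G(d) and 5.0 kcal/mol at PBE0-D3(BJ)/def2-TZVP.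

Now the reaction energies. The optimised minima on the two sides of the step have a reaction energy of -48.6 kcal/mol at B3LYP-D3(BJ)/def2-SVP in the gas phase, in electronic energy, between the separate, relaxed molecules of the two sides. The first single point gives a reaction energy of -38.2 kcal/mol at B3LYP/6-31G(d)//B3LYP-D3(BJ)/def2-SVP in the gas phase, in electronic energy, between the separate, relaxed molecules of the two sides. The second single point gives a reaction energy of -51.3 kcal/mol at PBE0-D3(BJ)/def2-TZVP//B3LYP-D3(BJ)/def2-SVP in the gas phase, in electronic energy, between the separate, relaxed molecules of the two sides.

The last question concerns the starting point of the barrier. On the way to the saddle point the two molecules meet in a complex, and from that complex the step has a barrier of 11.7 kcal/mol at B3LYP-D3(BJ)/def2-SVP in the gas phase, in electronic energy, above the complex of the two partners. Counted from the complex of the two partners the barrier in electronic energy at B3LYP-D3(BJ)/def2-SVP in the gas phase is 10.1 kcal/mol higher than counted from the separated molecules. The depth of the complex is no sharp number here: in a double-zeta basis close partners borrow each other's basis functions, and that lowers both the complex and the transition state by a few kcal/mol against the separated molecules.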